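Question: which bonds change in `Fc1ccc([C:5]#[N+:6][O-:9])cc1.COC(=O)[C:2]#[C:1]C(F)(F)F>>COC(=O)[c:2]1[c:5](-c2ccc(F)cc2)[n:6][o:9][c:1]1C(F)(F)F`, and what barrier does the calculation give for this step?

The nitrile oxide `Fc1ccc([C:5]#[N+:6][O-:9])cc1` carries a para-fluorophenyl ring on C5, and its reacting chain runs from C5 through N6 to O9, with a formal positive charge on N6 and a formal negative charge on O9. The alkyne `COC(=O)[C:2]#[C:1]C(F)(F)F` carries a methyl ester group on C2, bonded through its carbonyl carbon, and a trifluoromethyl group on C1. Neither alkyne carbon bears a hydrogen.

As drawn, from left to right, this step is a 1,3-dipolar cycloaddition of a nitrile oxide to an alkyne.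

As drawn, C5 and N6 are joined by a triple bond, and so are C2 and C1. The two ends of the alkyne bear different groups, so two orientations of the partners can be drawn. The orientation drawn here pairs C5 with C2 and O9 with C1. Two bonds form, C5-C2 and O9-C1. C5-N6 and C2-C1, triple in the reactants, are ring bonds in the product `COC(=O)[c:2]1[c:5](-c2ccc(F)cc2)[n:6][o:9][c:1]1C(F)(F)F`, whose new five-membered ring holds C2, C5, N6, O9 and C1. In that ring, C5 bears the fluorophenyl ring, C2 the ester group and C1 the trifluoromethyl group, while O9 links N6 to C1 and the formal charges are gone.

Barriers from the separated molecules, in electronic energy, in the gas phase, on geometries optimised at B3LYP-D3(BJ)/def2-SVP.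

-3.6 kcal/mol: by so much this step's barrier moves from M06-2X/def2-TZVP, 10.3 kcal/mol, to ωB97M-V/def2-TZVP, 6.7 kcal/mol.

For that change the class's median is -3.0 kcal/mol over 138 steps computed alike; eight of ten lie between -3.8 kcal/mol and -1.6 kcal/mol; this step lies inside that span.

To estimate the barrier at ωB97M-V/def2-TZVP of a next step computed alike, take its barrier at M06-2X/def2-TZVP, add the median of the class and keep 1.4 kcal/mol as allowance; eight of ten or more of the counted steps lay inside.

On this step itself the barrier at M06-2X/def2-TZVP lies 3.6 kcal/mol from the one at ωB97M-V/def2-TZVP; the median added brings it to 7.3 kcal/mol, 0.6 kcal/mol away: within the allowance.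

This step is one of the 138 steps counted.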